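Bonds to make and break in `CC(C)[CH:8]=[C:7]=O.C[C:1]1=[CH:9]C1>>CC(C)[C@@H:8]1[C:7](=O)[C@@H:9]2C[C@:1]12C`: C8-C1 forms, C7-C9 forms, and the bonds giving way are the double bonds C8-C7 and C9-C1.

The step drawn here, read from left to right, is a [2+2] cycloaddition of a ketene with an alkene to a cyclobutanone.

Left side, the ketene: C7 is double-bonded to both C8 and the oxygen, and C8 carries one hydrogen and an isopropyl group. The other partner is methylcyclopropene, a three-membered ring of C1, C9 and a methylene carbon, with the double bond between C1 and C9. C1 carries the methyl group and C9 carries one hydrogen. Right side, one bicyclic ketone. Its four-membered ring runs C8, C7, C9, C1, its three-membered ring is C1, C9 and the methylene carbon, and the two rings share the C9-C1 bond. C7 is the carbonyl carbon, bonded to C8, C9 and the oxygen. C8 bears the hydrogen and the isopropyl group. C1 has four carbon neighbours: C8, C9, the methyl carbon and the methylene carbon. C9 has C7, C1, the methylene carbon and its hydrogen. The product is drawn with defined stereochemistry at C8, C9 and C1.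

The two levels differ in how the energy is computed, not in the structures: the geometries are those of B3LYP-D3(BJ)/def2-SVP; the comparison is of electronic energies in the gas phase; each reaction energy is taken between the separate, relaxed molecules of the two sides.

This step's reaction energy is -53.5 kcal/mol at B3LYP-D3(BJ)/def2-SVP and -46.7 kcal/mol at B3LYP-D3(BJ)/def2-TZVP; the shift is +6.8 kcal/mol.

Over 85 counted steps of this class, the shift has its median at +6.3 kcal/mol; +5.6 kcal/mol to +7.1 kcal/mol holds eight of ten; this step is among those counted and lies inside that span.

For a further step in this class, add 6.3 kcal/mol to its reaction energy at B3LYP-D3(BJ)/def2-SVP to estimate the one at B3LYP-D3(BJ)/def2-TZVP, usually to within 0.8 kcal/mol, as far as that span reaches from the median; the margin is on the shift between the two levels alone, not on how accurate either level is.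

Worked on this step, -53.5 kcal/mol plus 6.3 kcal/mol makes -47.2 kcal/mol; the value computed at B3LYP-D3(BJ)/def2-TZVP is -46.7 kcal/mol, a gap of 0.5 kcal/mol, inside the margin.

How often such an estimate holds was counted on some computed cases of the class; for further cases it may hold less often.

B3LYP-D3(BJ)/def2-TZVP puts this step's reaction energy too high: on the same geometries ωB97M-V/def2-TZVP gives -53.8 kcal/mol.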